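In `C/[N:9]=[CH:1]/C[NH:3][C:6]#N>>C[N:9]([C:6]#N)[C@H:1]1C[NH:3]1`, two bonds have to be made, N3-C1 and N9-C6, and one has to be broken, N3-C6, and in the same step C1-N9 drops to a single bond. Its class: steps of two public data sets, computed anew, in which bonds between the same elements form, break and change their order in the same pattern. The reactant `C/[N:9]=[CH:1]/C[NH:3][C:6]#N` is an open chain with an imine at one end and a cyanamide at the other, and it carries no formal charge. N9 is the imine nitrogen: it bears a methyl group and is joined by a double bond to C1. C1 bears one hydrogen and a methylene carbon, and this methylene carbon is the one atom that stands between C1 and N3. N3 bears one hydrogen, the methylene carbon and the cyano group, whose carbon is C6. C6 is joined by a triple bond to the cyano nitrogen, and that triple bond is drawn on both sides of the reaction. The methyl group and the methylene carbon hold their places in the chain as drawn, and none of their bonds changes. Reactant and product are isomers, so the step adds and removes no atom. At the saddle point, the reacting atoms N3, C1, N9 and C6 form a ring of four atoms. New in the product `C[N:9]([C:6]#N)[C@H:1]1C[NH:3]1` is a three-membered ring, an aziridine, made up of N3, C1 and the methylene carbon. In it N3 bears its hydrogen and two ring bonds, and C1, a stereocentre as drawn, bears its hydrogen and N9 outside the ring. N9 now bears the methyl group, C1 and the cyano group.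

Both barriers are electronic energies in the gas phase, counted from the minimum at the reactant end of the path, on geometries from B3LYP-D3(BJ)/def2-SVP. Between B3LYP/def2-SVP and B3LYP-D3(BJ)/def2-SVP this step's barrier moves by -1.3 kcal/mol: from 75.3 kcal/mol to 74.0 kcal/mol. Eight of ten of the 101 steps of its class computed alike show a move between -1.7 kcal/mol and +0.2 kcal/mol, with a median of -0.6 kcal/mol: this step lies inside that span. Add the class's median to a barrier at B3LYP/def2-SVP: in eight of ten or more of these steps the sum lay within 1.1 kcal/mol of the barrier at B3LYP-D3(BJ)/def2-SVP; on a next step of the class allow for as much. For this step the sum is 74.7 kcal/mol and the barrier at B3LYP-D3(BJ)/def2-SVP 74.0 kcal/mol: 0.7 kcal/mol apart, within the allowance; with nothing added the two barriers lie 1.3 kcal/mol apart; this step is one of the 101 steps counted.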